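Read `[CH:5]#[N+:7][CH2-:1].CO/[CH:3]=[CH:9]/C>>CO[C@H:3]1[CH:5]=[N:7][CH2:1][C@@H:9]1C` for the bonds to be made and broken, atom by atom: C5-C3 and C1-C9 are the new bonds, and C3-C9 drops to a single bond. The step drawn here, read from left to right, is a 1,3-dipolar cycloaddition of a nitrile ylide to an alkene. The left side holds two molecules. The nitrile ylide is a chain of three heavy atoms: C5 carries one hydrogen and a triple bond to N7, N7 bears the formal positive charge, and C1, a methylene end, bears the formal negative charge. The alkene partner is an enol ether, with C3 carrying a methoxy group and one hydrogen, C9 carrying a methyl group and one hydrogen, and these two groups drawn trans across the double bond. The right side is one neutral molecule, a five-membered ring with one nitrogen in it. No bond on the left is lost outright. Between C5 and N7 the triple bond has become a double bond, and C3 and C9 are stereocentres as drawn. Each reaction energy is taken between the separate, relaxed molecules of the two sides; electronic energies in the gas phase are used throughout; one set of geometries, optimised at B3LYP-D3(BJ)/def2-SVP, serves both levels. From B3LYP-D3(BJ)/def2-SVP to ωB97M-V/def2-TZVP this step's reaction energy goes from -64.3 kcal/mol to -71.4 kcal/mol; that is a shift of -7.1 kcal/mol. In this class, with 262 steps counted, the shift has its median at -6.6 kcal/mol; -7.9 kcal/mol to -5.8 kcal/mol holds eight of ten; this step, one of those counted, lies inside that span. As to a further step of the class, take 6.6 kcal/mol off its reaction energy at B3LYP-D3(BJ)/def2-SVP to estimate the one at ωB97M-V/def2-TZVP; 1.3 kcal/mol is the margin (how far that span reaches from its median); that margin is on the change of level alone. On this step: -64.3 kcal/mol less 6.6 kcal/mol gives -70.9 kcal/mol; the calculation at ωB97M-V/def2-TZVP has -71.4 kcal/mol, a gap of 0.5 kcal/mol, inside the margin.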